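The structures of the step, as drawn, are `Cl[C:8]#[N+:6][O-:9].C/[N:3]=[CH:4]/CC(F)F>>C[N:3]1[C:8](Cl)=[N:6][O:9][C@@H:4]1CC(F)F`. The step drawn here, read from left to right, is a 1,3-dipolar cycloaddition of a nitrile oxide to an imine. Chlorine sits on C8, the carbon end of the nitrile oxide, and the drawing places a formal positive charge on N6 and a formal negative charge on O9, the oxygen end. In the imine, a methyl group sits on N3, while C4 bears one hydrogen and a methylene carbon, and that methylene leads on to a difluoromethyl end. The right-hand side holds one neutral molecule with a ring of five atoms. Two bonds form: C8-N3 joins the carbon end of the nitrile oxide to the imine nitrogen, and O9-C4 joins its oxygen end to the imine carbon. No connection between two atoms drawn on the left is lost outright; the drawing alters the multiplicity of two bonds already present. N3-C4 drops to a single bond. C8-N6, drawn triple on the left, is drawn double on the right, where it is the one multiple bond of the ring. Neither formal charge appears in the product. C4 is a stereocentre there, and the drawing gives it one configuration. The class is one in which two molecules become one; everything here is at B3LYP-D3(BJ)/def2-SVP in the gas phase, the geometries and harmonic frequencies too; the two reaction energies told here are taken between the separate, relaxed molecules of the two sides, as the product side's energy less the reactant side's; each species counts as an ideal gas at 1 atm, 298.15 K. This step's reaction energy: -51.8 kcal/mol in electronic energy, -32.4 kcal/mol in free energy; the correction is +19.4 kcal/mol. The entropy term alone comes to +16.9 kcal/mol: the product is one molecule where two moved and turned freely, and that motion is now vibration; beside the entropy term stands +2.5 kcal/mol of zero-point energy and thermal enthalpy. Leaving the class aside and counting all 22,021 computed steps in which two molecules become one, none larger than 28 non-hydrogen atoms, the corrections centre on a median of +18.1 kcal/mol, with four in five between +16.1 kcal/mol and +19.7 kcal/mol; so a step of no known class is estimated by its electronic reaction energy plus 18.1 kcal/mol, with 2.0 kcal/mol as the margin. The margin is too narrow for some kinds of joining, though, whose correction is only about 15 kcal/mol. Counting this class alone, 74 steps give a median correction of +17.5 kcal/mol, four in five between +16.3 kcal/mol and +18.8 kcal/mol; this step lies over that range. For a further step of the class: add 17.5 kcal/mol to its electronic reaction energy to obtain the one in free energy; margin 1.3 kcal/mol (how far that range reaches from its median); it is the correction's spread that the margin measures: how accurate the reaction energy is at this level is another matter. On this step, by the count of molecules alone, -51.8 kcal/mol plus 18.1 kcal/mol gives -33.7 kcal/mol, 1.3 kcal/mol from the computed -32.4 kcal/mol: inside the count's margin of 2.0 kcal/mol. By the class's rule the estimate is -51.8 kcal/mol plus 17.5 kcal/mol, or -34.3 kcal/mol: a gap of 1.9 kcal/mol to the computed -32.4 kcal/mol, outside that rule's margin of 1.3 kcal/mol; here the coarser rule comes nearer.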